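For the reaction `C[N:8]=[C:5]=Nc1c(F)c(F)c(F)c(F)c1F.[O:4]=[CH:6][OH:7]>>C[NH:8]/[C:5](=N/c1c(F)c(F)c(F)c(F)c1F)[O:4][CH:6]=[O:7]`, which bonds have to be made and broken, and what stands at the reacting atoms on each side?

N8-H7 and C5-O4 have to be made, and O7-H7 has to be broken. As drawn, from left to right, this step is an addition of a carboxylic acid to a carbodiimide over a ring of six, giving the O-acylisourea.

Two neutral molecules stand on the left. One is a carbodiimide, `C[N:8]=[C:5]=Nc1c(F)c(F)c(F)c(F)c1F`: C5 is the carbon between two nitrogens, with a double bond to N8 on one side and a double bond to an unlabelled nitrogen on the other. N8 carries a methyl group. The unlabelled nitrogen carries a phenyl ring, a ring of six carbons with a fluorine on each of its five remaining positions. The other molecule is formic acid, `[O:4]=[CH:6][OH:7]`: C6 bears a hydrogen of its own, a double bond to O4 and a single bond to O7, and O7 carries the acid hydrogen H7.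

One neutral molecule stands on the right, `C[NH:8]/[C:5](=N/c1c(F)c(F)c(F)c(F)c1F)[O:4][CH:6]=[O:7]`. H7 passes from O7 to N8, and N8 now carries the methyl group and the former H7. N8-C5 drops to a single bond. C5 now has three partners: N8, O4 and the unlabelled nitrogen, which is joined to it by the remaining double bond. O4 bridges C5 and C6, and O4-C6 drops to a single bond. C6-O7 rises to a double bond, and O7 is left with no hydrogen.

By reaction energy is meant the difference between the separate, relaxed molecules of the two sides; one set of geometries, optimised at B3LYP-D3(BJ)/def2-SVP, serves both levels; the comparison is of electronic energies in the gas phase. The reaction energy of this step is -17.3 kcal/mol at B3LYP/def2-SVP, -22.3 kcal/mol at B3LYP-D3(BJ)/def2-SVP, a shift of -5.0 kcal/mol. Within the class, over 71 counted steps, the median shift is -5.4 kcal/mol and eight of ten fall between -6.2 kcal/mol and -4.8 kcal/mol; among those counted, this step lies inside that span. For a further step of this class, the reaction energy at B3LYP-D3(BJ)/def2-SVP is estimated as the one at B3LYP/def2-SVP less 5.4 kcal/mol, usually to within 0.8 kcal/mol, as far as that span reaches from the median; the margin is on the shift between the two levels alone, not on how accurate either level is. Applied to this step, the rule turns -17.3 kcal/mol into -22.7 kcal/mol (less 5.4 kcal/mol), where B3LYP-D3(BJ)/def2-SVP gives -22.3 kcal/mol, 0.4 kcal/mol away, inside the margin; taken over unchanged, the value at B3LYP/def2-SVP would lie 5.0 kcal/mol from the one at B3LYP-D3(BJ)/def2-SVP.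

How often such an estimate holds was counted on some computed cases of the class; for further cases it may hold less often.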